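`CC(C)[N+:9]([BH3-:3])=[CH2:2]>>CC(C)[N:9]([BH2:3])[CH3:2]`

`COc1ccc([N+:9]([BH3-:3])=[CH2:2])cc1>>COc1ccc([N:9]([BH2:3])[CH3:2])cc1`

One class holds both reactions shown: taken from left to right as drawn, either one is a hydride shift from boron to carbon in the Lewis adduct of a borane and an imine.

Both reactions work on the same four named atoms: B3, H3, C2 and N9. The left-hand side of the isopropyl member and of the 4-methoxyphenyl member is one neutral molecule with two formal charges: N9 is positive and carries a double bond to the methylene carbon C2, and B3 is negative, bonded to N9 and holding three hydrogens, H3 among them. The right-hand side is again one molecule, with no formal charges: N9 is an amine nitrogen, C2 is a methyl carbon, and B3 holds two hydrogens. The new bond on the right is H3-C2. B3-H3 breaks. C2-N9 drops to a single bond. The one group that changes from one member to the other is the group on N9. In the isopropyl member it is an isopropyl group, joined through its central carbon; in the 4-methoxyphenyl member it is a benzene ring joined through a ring carbon, with a methoxy group on the ring carbon opposite. On both sides of each reaction this group stands directly on N9, an atom whose bonds change, and the methoxy oxygen stands across the ring from it.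

For both members the reaction energy is taken between the reactant and the product, each at its lowest located minimum, right-hand side less left-hand side; the four numbers rest on the structures optimised at B3LYP-D3(BJ)/def2-SVP; two reaction energies within 1.0 kcal/mol of each other are too close to call; otherwise the more negative one is named as the lower; what is compared throughout is the electronic reaction energy in the gas phase.

The isopropyl member's reaction energy at B3LYP-D3(BJ)/def2-SVP amounts to -29.3 kcal/mol, the 4-methoxyphenyl member's to -30.4 kcal/mol: a difference of 1.1 kcal/mol, and the 4-methoxyphenyl member lies lower.

At ωB97M-V/def2-TZVP, -29.4 kcal/mol is computed as the reaction energy of the isopropyl member, -31.0 kcal/mol as that of the 4-methoxyphenyl member; the difference comes to 1.6 kcal/mol, and the lower value belongs to the 4-methoxyphenyl member.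

The 4-methoxyphenyl member's reaction energy less the isopropyl member's equals the energy of an exchange on paper, in which the 4-methoxyphenyl member's reaction runs forwards and the isopropyl member's backwards.

The shifts from B3LYP-D3(BJ)/def2-SVP to ωB97M-V/def2-TZVP are -0.1 kcal/mol (the isopropyl member) and -0.6 kcal/mol (the 4-methoxyphenyl member): the difference goes from -1.1 kcal/mol to -1.6 kcal/mol, a change of 0.5 kcal/mol.

The count for this class covers 130 pairs built from 95 reactions: a reaction energy shifts by 0.3 kcal/mol in the median, a difference by 0.3 kcal/mol (sizes only); eight in ten differences change by 0.6 kcal/mol at most; for the 86 pairs that can be ranked at B3LYP-D3(BJ)/def2-SVP, the ranking at ωB97M-V/def2-TZVP is the same in 79, reversed in none and too close to call in 7; this pair is one of the pairs counted for the class.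

For one more pair from the class, the difference at B3LYP-D3(BJ)/def2-SVP is kept as the estimate at ωB97M-V/def2-TZVP, with 0.6 kcal/mol either way covering eight cases out of ten; of the 86 ranked pairs the ranking survives in 79; here the difference is no steadier than a single reaction energy, whose median shift is 0.3 kcal/mol against 0.3 kcal/mol; the counts compare one setting with the other and give no verdict on either level.

This pair: a change of 0.5 kcal/mol in the difference, within the 0.6 kcal/mol that covers eight pairs in ten; the ranking is the same both times: the 4-methoxyphenyl member lies lower at B3LYP-D3(BJ)/def2-SVP and at ωB97M-V/def2-TZVP.

How often such an estimate holds was counted on some computed cases of the class; for further cases it may hold less often.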